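`O=[C:3]=[CH:5]Cl.C1[CH:8]=[CH:7]1`

A chlorine atom sits on C5 and an oxygen atom on C3 in the reaction as drawn, `O=[C:3]=[CH:5]Cl.C1[CH:8]=[CH:7]1>>O=[C:3]1[C@@H:5](Cl)[C@@H:7]2C[C@H:8]12`. As drawn, from left to right, this step is a [2+2] cycloaddition of a ketene with an alkene to a cyclobutanone. The left side holds two molecules. One is chloroketene, `O=[C:3]=[CH:5]Cl`, in which C3 is the central carbon of the ketene unit and C5 its terminal carbon, which also bears one hydrogen. The other is cyclopropene, `[CH:7]1=[CH:8]C1`, a three-membered ring with its double bond between C7 and C8 and an unlabelled methylene carbon as third member. The right side holds one molecule, `O=[C:3]1[C@@H:5](Cl)[C@@H:7]2C[C@H:8]12`, a cyclobutanone with the ring sequence C3, C5, C7, C8, sharing the edge between C7 and C8 with a three-membered ring. Two bonds are new on the product side, C5-C7 and C3-C8. No bond is gone as drawn: C5-C3 drops to a single bond, and C8-C7 drops to a single bond. The drawing of the product assigns a configuration at each of C5, C7 and C8.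

Energies, geometries and harmonic frequencies alike come from B3LYP-D3(BJ)/def2-SVP, gas phase; both reaction energies are taken between the separate, relaxed molecules of the two sides, the reactant side's energy being taken off the product side's; throughout this class two molecules become one; free energies are for ideal gases at 298.15 K, each species at 1 atm. The correction of this step is +17.5 kcal/mol: its reaction energy is -60.0 kcal/mol in electronic energy and -42.5 kcal/mol in free energy. +13.8 kcal/mol is the entropy term by itself: two freely moving molecules have become one, which trades translation and rotation for vibration; zero-point energy and thermal enthalpy make up the other +3.7 kcal/mol of the correction. Leaving the class aside and counting all 22,021 computed steps in which two molecules become one, none larger than 28 non-hydrogen atoms, the median of the corrections is +18.1 kcal/mol and four in five fall between +16.1 kcal/mol and +19.7 kcal/mol; where no class is known, add 18.1 kcal/mol to the electronic reaction energy and keep a margin of 2.0 kcal/mol. That count is mostly of cycloadditions, though, and a whole class of any kind can lie outside its margin, often at about 15 kcal/mol. For the 85 steps counted in this class alone the correction has a median of +17.1 kcal/mol and spans +16.0 kcal/mol to +18.3 kcal/mol in four cases of five; this step's own correction lies inside that range. The finer rule puts the reaction energy in free energy of a further step of the class at its electronic reaction energy plus 17.1 kcal/mol, margin 1.2 kcal/mol, as far as that range reaches from the median; what the margin covers is the correction's spread, not the error of a reaction energy. This step by the coarser rule: -41.9 kcal/mol, against -42.5 kcal/mol from the calculation, a gap of 0.6 kcal/mol, inside that rule's margin of 2.0 kcal/mol. By the class's rule the estimate is -60.0 kcal/mol plus 17.1 kcal/mol, or -42.9 kcal/mol: a gap of 0.4 kcal/mol to the computed -42.5 kcal/mol, inside that rule's margin of 1.2 kcal/mol; on this step the class's rule is the closer of the two.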